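In `Cl[C:5]([CH:6]=[C:9]=[O:7])=[O:4].C[Si](C)(C)[C:10]#[CH:1]>>C[Si](C)(C)[c:10]1[o:4][c:5](Cl)[cH:6][c:9](=[O:7])[cH:1]1`, the bonds to be made are O4-C10 and C9-C1. O4-C5 drops to a single bond, as does C6-C9, while C5-C6 rises to a double bond and the triple bond C10-C1 becomes a double bond. As drawn, from left to right, this step is a [4+2] cycloaddition of an alpha-oxoketene with an alkyne to a 4H-pyran-4-one. The alpha-oxoketene `[O:7]=[C:9]=[CH:6][C:5](=[O:4])Cl` is an open chain in which an acid chloride group and a ketene unit share C6, which bears a hydrogen. O4 is the oxygen of the acid chloride group, and C5 is its carbonyl carbon, with the chlorine on it. C9 is the central carbon of the ketene unit, and O7 is the ketene oxygen. The second molecule, `[CH:1]#[C:10][Si](C)(C)C`, is trimethylsilylacetylene, a terminal alkyne: C10 carries the trimethylsilyl group and C1 carries a hydrogen. The new bonds pair the ends of the chain with the alkyne carbons, the acid chloride oxygen with the silicon-bearing carbon and the ketene carbon with the terminal carbon. The product `C[Si](C)(C)[c:10]1[cH:1][c:9](=[O:7])[cH:6][c:5](Cl)[o:4]1` is a single molecule with a six-membered ring. O4 is the ring oxygen, with the chlorine-bearing C5 on one side and the silicon-bearing C10 on the other, and O7 is the ketone oxygen at C9. Both reaction energies are taken between the separate, relaxed molecules of the two sides, the reactant side's energy being taken off the product side's; the class is one in which two molecules become one; the geometries, the harmonic frequencies and the energies all come from one level, B3LYP-D3(BJ)/def2-SVP in the gas phase; 298.15 K, every species an ideal gas at 1 atm. In electronic energy the reaction energy is -44.6 kcal/mol, in free energy -26.7 kcal/mol: this step's correction comes to +17.9 kcal/mol. The entropy term alone comes to +14.3 kcal/mol: the product is one molecule where two moved and turned freely, and that motion is now vibration; the rest of the correction, +3.6 kcal/mol, is zero-point energy and thermal enthalpy. Over all 22,021 computed steps in which two molecules become one, whatever their class, none larger than 28 non-hydrogen atoms, the middle one of the corrections is +18.1 kcal/mol; four in five stay between +16.1 kcal/mol and +19.7 kcal/mol; without a class to go by, the estimate is the electronic reaction energy plus 18.1 kcal/mol, give or take 2.0 kcal/mol. That margin comes from the classes counted, most of them cycloadditions, and does not hold for every class: many steps that join two molecules add only about 15 kcal/mol. Set apart as this class, 277 counted steps show a median correction of +18.8 kcal/mol, with +17.5 kcal/mol to +20.1 kcal/mol for four in five; the step told here stands inside that range. The class's rule gives a further step's reaction energy in free energy as its electronic reaction energy plus 18.8 kcal/mol, give or take 1.3 kcal/mol, that range's farthest reach from its median; both margins are on the correction between the two kinds of energy, neither on the level's own error. Here the rule by the count of molecules yields -26.5 kcal/mol and the calculation -26.7 kcal/mol: a gap of 0.2 kcal/mol, inside that rule's margin of 2.0 kcal/mol. By the class's rule the estimate is -44.6 kcal/mol plus 18.8 kcal/mol, or -25.8 kcal/mol: a gap of 0.9 kcal/mol to the computed -26.7 kcal/mol, inside that rule's margin of 1.3 kcal/mol; of the two the rule by the count of molecules lands nearer.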